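`C[S@@+:7]([CH-:4]c1ccco1)[CH:2]1CCC[CH2:1]1`

A: Start with the drawing. S7 carries a formal positive charge and three carbon groups: a methyl group, a cyclopentyl ring bound through C2, and C4. C4 has the formal negative charge and bears a furan ring. C1 is the ring neighbour of C2, and H1 is bonded to C1.

B: What does the step look like written out?

A: From left to right it reads `C[S@@+:7]([CH-:4]c1ccco1)[CH:2]1CCC[CH2:1]1>>C[S:7][CH2:4]c1ccco1.C1C[CH:2]=[CH:1]C1`. The step drawn here, read from left to right, is an alpha',beta elimination of a free sulfonium ylide over five centres, the ylide carbon taking the beta hydrogen, giving an alkene and a sulfide.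

B: Which bonds does that touch?

A: H1-C4 forms, while H1-C1 and C2-S7 break. C1-C2 rises to a double bond. Two separate molecules result: cyclopentene, which keeps its five ring carbons, and a neutral sulfide, in which a methylene carbon joins the sulfur to the furan ring.

B: Two things are open, then. How high is the saddle point above the ylide, and how far does that number differ from level to level?

A: The saddle point and the minima on both sides were optimised at B3LYP-D3(BJ)/def2-SVP, and every other level is a single point on those structures. What follows is electronic energy at B3LYP-D3(BJ)/def2-SVP in the gas phase, with each barrier counted from the reactant at its lowest located minimum, wherever nothing else is named. The calculation gives a barrier of 13.8 kcal/mol at B3LYP-D3(BJ)/def2-SVP in the gas phase, in electronic energy, above the reactant at its lowest located minimum. For the step from start to finish there is a -19.2 kcal/mol reaction energy at B3LYP-D3(BJ)/def2-SVP in the gas phase, in electronic energy, between the separate, relaxed molecules of the two sides.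

B: What does PBE0-D3(BJ)/def2-SVP give?

A: That single point has a barrier of 15.7 kcal/mol at PBE0-D3(BJ)/def2-SVP//B3LYP-D3(BJ)/def2-SVP in the gas phase, in electronic energy, above the reactant at its lowest located minimum. Beside it stands a -15.2 kcal/mol reaction energy at PBE0-D3(BJ)/def2-SVP//B3LYP-D3(BJ)/def2-SVP in the gas phase, in electronic energy, between the separate, relaxed molecules of the two sides. Set against B3LYP-D3(BJ)/def2-SVP, PBE0-D3(BJ)/def2-SVP//B3LYP-D3(BJ)/def2-SVP raises the barrier, counted from the reactant at its lowest located minimum, by 1.9 kcal/mol; both barriers are in electronic energy in the gas phase.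

B: Now a change of basis set alone: what comes from PBE0-D3(BJ)/def2-TZVP?

A: Here the calculation arrives at a barrier of 19.5 kcal/mol at PBE0-D3(BJ)/def2-TZVP//B3LYP-D3(BJ)/def2-SVP in the gas phase, in electronic energy, above the reactant at its lowest located minimum. The two sides are separated by a -14.7 kcal/mol reaction energy at PBE0-D3(BJ)/def2-TZVP//B3LYP-D3(BJ)/def2-SVP in the gas phase, in electronic energy, between the separate, relaxed molecules of the two sides. Set against B3LYP-D3(BJ)/def2-SVP, PBE0-D3(BJ)/def2-TZVP//B3LYP-D3(BJ)/def2-SVP raises the barrier, counted from the reactant at its lowest located minimum, by 5.7 kcal/mol; both barriers are in electronic energy in the gas phase.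

B: Next, another functional with the first basis set: ωB97X-D/def2-SVP?

A: This level yields a barrier of 18.6 kcal/mol at ωB97X-D/def2-SVP//B3LYP-D3(BJ)/def2-SVP in the gas phase, in electronic energy, above the reactant at its lowest located minimum. With it comes a -21.1 kcal/mol reaction energy at ωB97X-D/def2-SVP//B3LYP-D3(BJ)/def2-SVP in the gas phase, in electronic energy, between the separate, relaxed molecules of the two sides. Set against B3LYP-D3(BJ)/def2-SVP, ωB97X-D/def2-SVP//B3LYP-D3(BJ)/def2-SVP raises the barrier, counted from the reactant at its lowest located minimum, by 4.8 kcal/mol; both barriers are in electronic energy in the gas phase.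

B: And a different functional with a different basis set: what comes from M06-2X/6-31G(d)?

A: The single point there has a barrier of 18.7 kcal/mol at M06-2X/6-31G(d)//B3LYP-D3(BJ)/def2-SVP in the gas phase, in electronic energy, above the reactant at its lowest located minimum. Its companion is a -23.8 kcal/mol reaction energy at M06-2X/6-31G(d)//B3LYP-D3(BJ)/def2-SVP in the gas phase, in electronic energy, between the separate, relaxed molecules of the two sides. Set against B3LYP-D3(BJ)/def2-SVP, M06-2X/6-31G(d)//B3LYP-D3(BJ)/def2-SVP raises the barrier, counted from the reactant at its lowest located minimum, by 4.9 kcal/mol; both barriers are in electronic energy in the gas phase.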